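The sulfide `C1CC[S:2]C1` is a ring of five atoms, and the alkyl halide `[F:1][CH2:7]C1CC1` carries a ring of three. In the first, S2 is bonded to two ring carbons and bears nothing else. In the second, C7 is a methylene carbon bonded to F1 and to one carbon of the cyclopropyl group. The reaction as drawn is `C1CC[S:2]C1.C1CC1[CH2:7][F:1]>>C1CC[S+:2]([CH2:7]C2CC2)C1.[F-:1]`. S2-C7 forms and C7-F1 breaks. F1 appears as fluoride on the right-hand side, and S2 carries a positive formal charge there. As drawn, from left to right, this step is a bimolecular alkylation of a sulfide by an alkyl halide to a sulfonium salt.

Nothing here should be taken on trust, so the expectations come first and the tests come later. The forecaster reasoned that the carbon-fluorine bond was strong and that fluoride was a poor leaving group. It also reasoned that charge would build up along the way. The cyclopropyl group should give C7 some electron density through its bent bonds and should thereby lower the barrier. The forecaster weighed these points to arrive at a figure for the barrier. Since fluoride should leave reluctantly, the forecaster expected S2-C7 to change before C7-F1. It also expected a late transition state that would resemble the ion-pair product. The forecaster pictured one displacement with a single transition state and no intermediate, so it reasoned that the path would run in one stage.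

Energies need a stated footing before any of them enters: barriers are counted from the complex of the two partners; the geometries were optimised in that medium too; unless something else is named they are given in electronic energy, in a conductor-like polarizable continuum model of acetonitrile, at B3LYP-D3(BJ)/ma-def2-SVP (with p functions on hydrogen). The bond orders are of Wiberg's kind, in the IAO basis.

Where do S2, C7 and F1 stand on the climb? 24% into the stretch of the path in which the bonds change, the electronic energy at B3LYP-D3(BJ)/ma-def2-SVP (with p functions on hydrogen) in a conductor-like polarizable continuum model of acetonitrile stands at 19.6 kcal/mol above the complex of the two partners; S2-C7 is 2.73 Å long (bond order 0.13), C7-F1 is 1.76 Å long (0.57).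

Where does the transition state lie between S2 and F1? The transition state lies at 57% of the stretch of the path in which the bonds change. The calculation finds a barrier in electronic energy above the complex of the two partners at B3LYP-D3(BJ)/ma-def2-SVP (with p functions on hydrogen) in a conductor-like polarizable continuum model of acetonitrile that comes to 28.0 kcal/mol. Beside it stands a barrier in electronic energy above the complex of the two partners at ωB97M-V/def2-TZVP//B3LYP-D3(BJ)/ma-def2-SVP (with p functions on hydrogen) in a conductor-like polarizable continuum model of acetonitrile that comes to 37.1 kcal/mol. On the height of the climb, the blind forecast of 30.0 kcal/mol for the barrier in electronic energy above the complex of the two partners at B3LYP-D3(BJ)/ma-def2-SVP (with p functions on hydrogen) in a conductor-like polarizable continuum model of acetonitrile came out 2.0 kcal/mol too high, which counts as a hit. Now the place of the saddle point: the blind forecast that the transition state would be late holds: judged by how far the bond changes have come, the transition state is late.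

Does the path pause anywhere on its way from C7-F1 to S2-C7? The forecast that the path would run in one stage holds: along the path the bonds change in one stage.

And the sequence of the two bonds? The forecast that S2-C7 would change before C7-F1 along the path has the numbers leaning against it: the bond orders put C7-F1 ahead, though the lead is not wide enough on every measure for a firm call.

What remains between C7 and F1 on the far side of the top? 95% into the stretch of the path in which the bonds change, the electronic energy at B3LYP-D3(BJ)/ma-def2-SVP (with p functions on hydrogen) in a conductor-like polarizable continuum model of acetonitrile stands at 20.5 kcal/mol above the complex of the two partners; S2-C7 is 2.04 Å long (bond order 0.82), C7-F1 is 2.52 Å long (0.05). At 95% of that stretch the path is not yet at its end: the energy there lies 11.6 kcal/mol above the minimum at the product end of the path. The calculation gives a reaction energy of 8.9 kcal/mol in electronic energy between the minima at the two ends of the path at B3LYP-D3(BJ)/ma-def2-SVP (with p functions on hydrogen) in a conductor-like polarizable continuum model of acetonitrile.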